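`[H]/N=[CH:7]\[C:10](N)=[C:8](\C)[CH:3]=O>>C[C:8]#[C:10]N.[H]/N=[CH:7]\[CH:3]=O` is the first reaction and `C/[C:13](N)=[C:9](/[C:6]#[N:12])[NH2:11]>>C[C:13]1(N)[N:12]=[C:6]1[C-:9]=[NH2+:11]` is the second reaction; the two share no molecule.

The first reaction starts from one open-chain molecule, `[H]/N=[CH:7]\[C:10](N)=[C:8](\C)[CH:3]=O`. Its centre is the carbon-carbon double bond between C10 and C8, and all four positions on that double bond are taken. C10 bears an amino group and the imine carbon C7, whose nitrogen holds one hydrogen. C8 bears a methyl group and the formyl carbon C3. C7 and C3 stand at the two ends of a chain of four carbon atoms, C7, C10, C8 and C3, and in the reactant they are not bonded to each other. Which bonds must change to reach the products? C3-C7 forms and joins the imine carbon directly to the formyl carbon. C10-C7 breaks and C8-C3 breaks; both end groups leave the central pair of carbon atoms. C10-C8 is drawn as a double bond in the reactant and as a triple bond in the product. At the transition state the reacting atoms form a ring of four atoms, C7, C10, C8 and C3. Two molecules are there at the end. One is `C[C:8]#[C:10]N`, an alkyne with the methyl group on C8 and the amino group on C10. The other is `[H]/N=[CH:7]\[CH:3]=O`, in which the imine group and the formyl group are direct neighbours. Every group of the reactant is kept, and no hydrogen changes its place. How high is the barrier of this exchange of partners? The level is ωB97M-V/def2-TZVP on geometries from B3LYP-D3(BJ)/def2-SVP in the gas phase throughout; each barrier is counted from the minimum at the reactant end of the path. The frequencies at B3LYP-D3(BJ)/def2-SVP give the zero-point and thermal terms; the temperature is 298.15 K. The first reaction's barrier in kcal/mol: electronic energy 92.0; with zero-point energy 88.4; enthalpy 88.7; free energy (harmonic, 1 atm) 88.0; free energy (low modes after Grimme, 1 M) 88.0.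

The second reaction also starts from one open-chain molecule, `C/[C:13](N)=[C:9](/[C:6]#[N:12])[NH2:11]`. Here the carbon-carbon double bond lies between C13 and C9. C13 bears a methyl group and an amino group. C9 bears the amino group of N11 and a cyano group, made up of C6 and N12. Which bonds change on the way to the product? C13-C6 forms and C13-N12 forms: C13 binds to both atoms of the cyano group, and a ring of three atoms closes. C9-C13 breaks, and with it the double bond of the reactant is gone. C9-N11 rises to a double bond. C6-N12 is drawn as a triple bond in the reactant and as a double bond in the product. C9 remains attached to the ring through C6. The product is one molecule, `C[C:13]1(N)[N:12]=[C:6]1[C-:9]=[NH2+:11]`. Its ring consists of C13, N12 and C6, and C13 now has four single bonds, to the methyl group, the amino group, N12 and C6. Outside the ring, C9 carries a formal negative charge and N11 a formal positive charge; the reactant is drawn with neither. The two hydrogens of N11 stay where they were. How high is the barrier of this ring closure? The barrier of the second reaction, kind by kind, in kcal/mol: 90.1 (electronic energy), 88.6 (with zero-point energy), 88.0 (enthalpy), 89.9 (free energy, harmonic, 1 atm), 89.7 (free energy, low modes after Grimme, 1 M).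

Set side by side, the first reaction turns one molecule into two, the second reaction one into one; in neither is a hydrogen among the atoms whose bonds form or break. The drawings show further likenesses and differences. Both reactants are open chains built around a carbon-carbon double bond with four substituents, and in both a methyl group and an amino group stand on that double bond. The other groups differ: an imine group and a formyl group in the first reaction, a second amino group and a cyano group in the second reaction. In the first reaction the central carbon pair stays joined and ends as a triple bond, while the two outer carbon atoms find each other. In the second reaction the central carbon pair is parted, a ring is made, and formal charges appear. In the first reaction two bonds break and one forms; in the second reaction two form and one breaks. What does zero-point energy do to each barrier? In the calculation, zero-point energy shifts the first reaction's barrier by -3.6 kcal/mol and the second reaction's by -1.5 kcal/mol; 2.1 kcal/mol lies between the two steps, and the lower one is the first reaction's. And the step from enthalpy to free energy? From enthalpy to free energy (harmonic, 1 atm) the second reaction's barrier shifts by +1.9 kcal/mol and the first reaction's by -0.7 kcal/mol; 2.6 kcal/mol lies between the two steps, and the higher one is the second reaction's. How do the two zero-point steps stand among other computed reactions of their kinds? The first reaction's zero-point step, -3.6 kcal/mol, lies between the first and the last tenth of the 1,588 computed reactions in which one molecule ends as more: median -4.2 kcal/mol, first and last tenth -6.1 kcal/mol and -2.3 kcal/mol. Among the 5,363 computed reactions in which one molecule stays one the zero-point step has a median of -2.2 kcal/mol and its first and last tenth at -3.9 kcal/mol and -0.9 kcal/mol: the second reaction's, -1.5 kcal/mol, lies between these two tenths. The fifth kind of energy also moves the standard state. A move of the standard state from 1 atm to 1 M changes neither free-energy barrier: one species goes in and one saddle point comes out in each reaction. Which barrier stands above the other, and does the answer depend on the kind of energy? The computed result is that in electronic energy the first reaction's barrier is the higher by 1.9 kcal/mol; in free energy (low modes after Grimme, 1 M) the second reaction's is, by 1.7 kcal/mol: the order has turned round. Finally, the zero-point step is the lower for the reaction whose molecule ends as more, as in 66 of 100 pairs of this kind.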